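`[H]/N=[C:9]1\OC[C@@H:3]1[NH2:2]`

Notes to self on a ring expansion. Bond changes: N2-C9 forms, C3-C9 breaks. Those are the only two entries on the list.

The reactant is `[H]/N=[C:9]1\OC[C@@H:3]1[NH2:2]`. It is a four-membered ring made of C9, the ring oxygen, a methylene carbon and C3. C9 carries the exocyclic imine nitrogen; C3 carries the amino group N2, which hangs outside the ring. The product is `[H]/N=[C:9]1\OC[CH-:3][NH2+:2]1`. Here N2 has been inserted between C3 and C9, so the ring now has five members. As drawn, N2 keeps both of its hydrogens and takes a formal positive charge, while C3, cut off from C9, is left with a formal negative charge. The imine on C9 and the ring oxygen stay where they were. In effect C9 migrates from C3 to the neighbouring N2, and a neutral molecule turns into one with separated formal charges on adjacent atoms.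

Questions to keep in view. How high is the barrier for such a shift? How much energy separates the two minima? And how far do these numbers differ when the same set of structures is evaluated at other levels?

Convention before any energy: what follows is electronic energy at B3LYP-D3(BJ)/def2-SVP in the gas phase wherever nothing else is named, with each barrier counted from the minimum at the reactant end of the path. All stationary points, saddle point and both minima, were optimised there; every other level is a single point on those structures.

For the climb itself, the saddle point comes with a barrier of 65.2 kcal/mol in electronic energy above the minimum at the reactant end of the path at B3LYP-D3(BJ)/def2-SVP in the gas phase. The two ends of the path are separated by a 47.7 kcal/mol reaction energy in electronic energy between the minima at the two ends of the path at B3LYP-D3(BJ)/def2-SVP in the gas phase.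

Now the other levels, starting with the one that leaves out the dispersion term. That gives a barrier of 65.4 kcal/mol in electronic energy above the minimum at the reactant end of the path at B3LYP/def2-SVP//B3LYP-D3(BJ)/def2-SVP in the gas phase. For the correction on its own, at B3LYP-D3(BJ)/def2-SVP, in electronic energy, the D3(BJ) dispersion term moves the barrier, counted from the minimum at the reactant end of the path, by 0.2 kcal/mol, which counts as about the same. The product end there comes with a 48.5 kcal/mol reaction energy in electronic energy between the minima at the two ends of the path at B3LYP/def2-SVP//B3LYP-D3(BJ)/def2-SVP in the gas phase.

Next in the sequence, the calculation finds a barrier of 63.8 kcal/mol in electronic energy above the minimum at the reactant end of the path at M06-2X/def2-TZVP//B3LYP-D3(BJ)/def2-SVP in the gas phase. Against the level of the geometry, in electronic energy in the gas phase, the change from B3LYP-D3(BJ)/def2-SVP to M06-2X/def2-TZVP//B3LYP-D3(BJ)/def2-SVP lowers the barrier, counted from the minimum at the reactant end of the path, by 1.4 kcal/mol. The corresponding separation of the minima is a 47.7 kcal/mol reaction energy in electronic energy between the minima at the two ends of the path at M06-2X/def2-TZVP//B3LYP-D3(BJ)/def2-SVP in the gas phase.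

The remaining level yields a barrier of 65.8 kcal/mol in electronic energy above the minimum at the reactant end of the path at ωB97M-V/def2-TZVP//B3LYP-D3(BJ)/def2-SVP in the gas phase, along with a 48.5 kcal/mol reaction energy in electronic energy between the minima at the two ends of the path at ωB97M-V/def2-TZVP//B3LYP-D3(BJ)/def2-SVP in the gas phase. For its shift, in electronic energy in the gas phase, the change from B3LYP-D3(BJ)/def2-SVP to ωB97M-V/def2-TZVP//B3LYP-D3(BJ)/def2-SVP moves the barrier, counted from the minimum at the reactant end of the path, by 0.5 kcal/mol, which counts as about the same.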